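`CO[C:1](C(=[OH+])[C:3](C)=[CH2:9])=[CH2:2]`

Which bonds have to be made and broken when C9 meets C2? Read them off the reaction as drawn: `CO[C:1](C(=[OH+])[C:3](C)=[CH2:9])=[CH2:2]>>CO[C:1]1=C(O)[C+:3](C)[CH2:9][CH2:2]1`. The step drawn here, read from left to right, is a Nazarov cyclisation.

Start with the reactant. What is it? You see a chain of five carbons, running C2, C1, a central unlabelled carbon, C3, C9, with a carbon-carbon double bond at each end. The central carbon is double-bonded to an oxygen that holds a proton, and that oxygen bears the formal positive charge: you are looking at a protonated ketone. What sits at the reacting atoms? C1 bears a methoxy group and C3 bears a methyl group, and both atoms are joined to the central carbon. C2 and C9 are the two ends of the chain, each a terminal methylene.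

Now count the changes. How many bonds form? One: C9-C2 forms, between the two methylene ends. How many break? None. C9-C3 drops to a single bond, and C1-C2 drops to a single bond.

The product has a five-membered carbon ring, closed by the new C9-C2 bond. What does each reacting atom bear now? C1 keeps its methoxy group and has a double bond to the neighbouring ring carbon, which now carries a hydroxyl group. C3 keeps its methyl group and carries the formal positive charge. C9 and C2 are ring methylene carbons.

Gas phase, electronic energies, barriers from the reactant at its lowest located minimum; the geometries come from B3LYP-D3(BJ)/def2-SVP. The barrier of this step: 12.9 kcal/mol at B3LYP-D3(BJ)/def2-SVP; 13.6 kcal/mol at ωB97M-V/def2-TZVP; the move, +0.7 kcal/mol. Among the 130 steps of its class computed alike the median move is -1.2 kcal/mol; between -3.5 kcal/mol and +0.6 kcal/mol lie eight of ten: this step lies over the upper end of that span. The barrier at B3LYP-D3(BJ)/def2-SVP with the class's median added came within 2.3 kcal/mol of the barrier at ωB97M-V/def2-TZVP in eight of ten or more of these steps: allow for as much on a next step of the class. For this step the sum is 11.7 kcal/mol and the barrier at ωB97M-V/def2-TZVP 13.6 kcal/mol: 1.9 kcal/mol apart, within the allowance; that allowance is the span's longer side: a step can lie beyond the nearer end of the span and within the allowance; with nothing added the two barriers lie 0.7 kcal/mol apart; this step is itself among the 130 steps counted.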